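`[BH3-:1][NH3+:5].C[C:7](C)=[N:2]c1ccccc1Cl`

Two methyl groups sit on C7 and an ortho-chlorophenyl ring sits on N2 in the step `[BH3-:1][NH3+:5].C[C:7](C)=[N:2]c1ccccc1Cl>>[BH2:1][NH2:5].C[CH:7](C)[NH:2]c1ccccc1Cl`. As drawn, from left to right, this step is a transfer of two hydrogens from an amine borane to an imine. The amine borane `[BH3-:1][NH3+:5]` joins B1 to N5 by a single bond, with a formal negative charge on B1 and a formal positive charge on N5. Three hydrogens stand on each of these two atoms, among them H1 on B1 and H5 on N5. The imine `C[C:7](C)=[N:2]c1ccccc1Cl` carries its double bond between C7 and N2, and neither of these atoms bears a hydrogen as drawn. H1 passes from B1 to C7: the B1-H1 bond breaks and the H1-C7 bond forms. H5 passes from N5 to N2: the H5-N5 bond breaks and the H5-N2 bond forms. C7-N2 drops to a single bond in the amine `CC(C)Nc1ccccc1Cl`. The boron-nitrogen product `[BH2:1][NH2:5]` has two hydrogens on each of B1 and N5, with both atoms formally neutral. The geometries are those optimised in the gas phase, and a solvent model enters by single-point energies on them; a barrier is counted from the separated molecules; every barrier here is an electronic energy at B3LYP-D3(BJ)/def2-SVP. This step's barrier is 6.4 kcal/mol in the gas phase and 12.7 kcal/mol in a conductor-like polarizable continuum model of toluene; that makes a shift of +6.3 kcal/mol. With 117 steps of this class counted, the shifts centre on a median of +5.2 kcal/mol, with eight of ten inside +3.7 kcal/mol to +6.1 kcal/mol; this step belongs to those counted and lies above that span. For a further step that belongs to this class, add 5.2 kcal/mol to its barrier in the gas phase to estimate the one in the conductor-like model of toluene; the margin that goes with the estimate is 1.5 kcal/mol (so far does the span reach from its median); the margin is on the shift alone, not on how true the continuum model is. Worked through for this step, 6.4 kcal/mol plus 5.2 kcal/mol equals 11.6 kcal/mol; in the conductor-like model of toluene the calculation finds 12.7 kcal/mol; the gap, 1.1 kcal/mol, lies inside the margin; had nothing been added, 6.3 kcal/mol would lie between the two; a step past the span's end nearer the median may still be inside the margin, which goes by the longer side. On the same geometries the more reliable ωB97M-V/def2-TZVP gives this step a gas-phase barrier of 14.4 kcal/mol.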